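A forecaster shown only the structures, the bonds that change, the level and the medium could read the connectivity of both sides, and saw no number of the calculation. The step as drawn is `[c:5]12c(cc(-c3nnnn3-c3ccc(C)cc3)[cH:3][cH:2]2)C=CS(=O)(=O)O1.[CH3:9]>>O=S1(=O)O[C:5]2[C@@H:2]([CH:3]=C(C=C2C=C1)c1nnnn1-c1ccc(cc1)C)[CH3:9]`. The methyl radical carbon C9 bonds to C2, a ring carbon that bears hydrogen and stands next to C5, which carries the ring oxygen. C2-C9 forms, and C2-C5 and C3-C2 drop to single bonds. In the drawn product C2 carries C9 and one hydrogen.

The drawing shows an addition of a small carbon radical to a ring carbon of a six-membered aromatic ring.

The forecaster reasoned that addition at C2 would cost the ring its aromatic stabilisation. The step should therefore carry a real barrier. The strong new carbon-carbon bond should make it exothermic, and the transition state should then be early. The unpaired electron of the adduct was expected to spread over C3, C5 and the ring carbon para to C2. The forecaster reasoned that the oxygen on C5 should offer slight stabilization through its lone pair, but that the sulfonyl group should weaken that donation. The forecaster judged that the tetrazole-bearing carbon and the carbon of the vinyl sulfonyl bridge would sit at nodal positions. Those two groups should then give little direct help. The forecaster pictured the methyl radical as weakly nucleophilic. An electron-poor ring should then lower the barrier slightly compared with plain benzene. The small radical should meet little hindrance at C2. Electronic energy would omit zero-point and thermal corrections, and long-range attraction should help slightly. The forecaster concluded with a single value for the barrier. An early transition state should leave the forming C2-C9 bond long, and the forecaster named a length for it.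

The zero is the isolated molecules, with gas-phase electronic energy. The structures and energies stem from a neural network potential, OrbMol v2.

The calculation gives a barrier of 7.0 kcal/mol. The blind guess of 7.0 kcal/mol for the barrier proved right to the printed digit. The computed balance of the step is a reaction energy of -18.1 kcal/mol between the separate, relaxed molecules of the two sides. The barrier comes from a single starting conformer.

The geometry comes down to the bonds around C2. The substrate ring has C2-C5 at 1.38 Å at the path's reactant end and C3-C2 measuring 1.38 Å at the reactant end of the path. On the other side of the arrow stand C2-C5 measuring 1.49 Å at the path's product end, C3-C2 measuring 1.49 Å at the product end and C2-C9 measuring 1.54 Å at the end of the path. The picture between them has C2-C5 measuring 1.40 Å at the transition state, C3-C2 measuring 1.41 Å at the saddle and C2-C9 measuring 2.18 Å in the transition structure. The guess of 2.30 Å for C2-C9 came out 0.12 Å too long. The potential approximates ωB97M-V/def2-TZVPD. The energy of the separated reactants was raised by four tenths of a kcal/mol, a shift fitted to DFT on related steps.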